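`CC[C:6]#[N+:5][O-:3].O=C1C=CC(=O)[CH:7]=[C:1]1Cl>>CC[C:6]1=[N:5][O:3][C@@H:7]2C(=O)C=CC(=O)[C@:1]12Cl`

`CC[C:6]#[N+:5][O-:3].O=C1C=CC(=O)[CH:7]=[C:1]1F>>CC[C:6]1=[N:5][O:3][C@@H:7]2C(=O)C=CC(=O)[C@:1]12F`

Each of the two reactions drawn here, read from left to right, is a 1,3-dipolar cycloaddition of a nitrile oxide to an alkene.

The chloro member has a chlorine atom on C1 of the ring, and the fluoro member has a fluorine atom there; nothing else differs between the two drawings. One partner is the same small molecule in both: a nitrile oxide with an ethyl group on C6, its chain running C6, N5, O3, with a formal plus charge on N5 and a formal minus charge on O3. The other partner is a quinone, a six-membered ring with two carbonyl groups opposite each other and two carbon-carbon double bonds. The one that reacts is C1-C7, and C7 carries a hydrogen atom. In both members, two bonds form: C6-C1 and O3-C7. No bond is drawn as breaking. C1-C7 drops to a single bond, and C6-N5 goes from triple to double. The changed halogen sits directly on C1, an atom that gains a bond, and it stays there in the product. Each product has two rings: a new five-membered ring of C6, N5, O3, C7 and C1, free of formal charges, shares the C1-C7 edge with the six-membered ring. That six-membered ring keeps both carbonyl groups and its other carbon-carbon double bond.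

Every barrier below is an electronic energy in the gas phase; the energies at both levels rest on the geometries optimised at B3LYP-D3(BJ)/def2-SVP; both members' barriers are counted from the separated molecules; at 1.0 kcal/mol or less a gap counts as too close to call.

For the chloro member the barrier at M06-2X/def2-TZVP is 13.5 kcal/mol, for the fluoro member it is 14.6 kcal/mol; the chloro member's is the lower by 1.1 kcal/mol.

At ωB97M-V/def2-TZVP one finds a barrier of 9.5 kcal/mol for the chloro member and of 10.9 kcal/mol for the fluoro member; the gap is 1.4 kcal/mol, and the lower barrier is the chloro member's.

The barriers move by -4.0 kcal/mol for the chloro member and by -3.7 kcal/mol for the fluoro member between M06-2X/def2-TZVP and ωB97M-V/def2-TZVP: the gap (the fluoro member's barrier less the chloro member's) goes from +1.1 kcal/mol to +1.4 kcal/mol and so moves by 0.3 kcal/mol.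

Across 865 counted pairs of 961 reactions in this class, a gap moves by 0.2 kcal/mol in the median where a barrier moves by 3.1 kcal/mol (sizes alone), and by 0.6 kcal/mol or less in eight pairs of ten; counted over the 479 pairs whose gap is called at M06-2X/def2-TZVP: the same order at ωB97M-V/def2-TZVP in 462, the other order in none, too close to call in 17; the count holds this pair too.

If a further pair of this class is in question, the gap at ωB97M-V/def2-TZVP is estimated as the gap at M06-2X/def2-TZVP, plus or minus 0.6 kcal/mol in eight cases of ten; the barriers themselves move at least twice as far: 3.1 kcal/mol in the median against 0.2 kcal/mol; none of these numbers says how accurate either level is.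

Worked on this pair: a move of 0.3 kcal/mol, within the 0.6 kcal/mol that eight of ten keep; the order of the two holds, with the chloro member the lower at M06-2X/def2-TZVP as at ωB97M-V/def2-TZVP.

How often such an estimate holds was counted on some computed cases of the class; for further cases it may hold less often.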